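Look at `O=C1CC=CCN1` with me, and at what it is asked to become, `[H]/N=C1/C[C@@H](C=C)O1`. The forecaster thought at once of six electrons moving around a closed loop of atoms. Before we follow that thought, read the drawing yourself. The labelled reaction is `C1[C:1](=[O:4])[NH:2][CH2:6][CH:9]=[CH:8]1>>[H]/[N:2]=[C:1]1/C[C@@H:8]([CH:9]=[CH2:6])[O:4]1`. The reactant is a ring of six atoms with the oxygen O4 standing outside it on C1. In the step O4-C8 forms. C6-N2 breaks. C8-C9 drops to a single bond, and C9-C6 rises to a double bond. C1-N2 rises to a double bond, while O4-C1 drops to a single bond. What is left at the end? A ring of four atoms that holds O4, with a vinyl group on C8 and the nitrogen N2 now outside the ring.

Now the forecast. The forecaster reasoned that the amide gives up a stabilising delocalisation of the nitrogen lone pair on the way to the product, so the step should cost energy. It reasoned that O4 would have to swing across the ring to reach C8, and it pictured a compressed arrangement of the reacting atoms. The forecaster judged the carbon-nitrogen bond to be a firm one, with nothing on C6 that would help it to go. From these three points the forecaster concluded that the barrier should stand above that of ordinary shifts of this kind. How would the transition state look? The forecaster argued that the product's bonding pattern would have to be largely in place at the top, so it expected a late transition state. It expected the new carbon-oxygen bond to be fairly short there and the carbon-nitrogen bond to be considerably stretched. It thought that polar character would keep both partial bonds somewhat long.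

So much for reasoning from the drawing alone. Let us go through the geometry of the calculation, bond by bond. The reacting atoms form a ring of six atoms at the saddle point, which has a single imaginary frequency of 290i cm-1. How close has the oxygen come to its carbon? The optimised structure shows O4-C8 measuring 2.32 Å at the transition state, against O4-C8 measuring 1.47 Å at the product end of the path. On that distance, the blind forecast of 1.95 Å for O4-C8 at the transition state was 0.37 Å too short. And the bond that has to go? It starts with C6-N2 measuring 1.45 Å at the reactant end of the path, and at the top you find C6-N2 measuring 2.81 Å at the transition state. The forecast of 2.15 Å for C6-N2 was 0.66 Å too short.

Lengths are one way to look at a saddle point; bond orders are another. A word on terms: by bond order is meant the Wiberg bond order in the IAO basis, by charge the IAO charge, at B3LYP-D3(BJ)/def2-SVP. The two partial bonds come out with an O4-C8 bond order of 0.25 at the transition state and a C6-N2 bond order of 0.17. How far along is each? In the calculation O4-C8 stands at 27% of its change in bond order, and C6-N2 stands at 83% of its change in bond order. Put the pair on one scale, and the two forming and breaking bonds have made 55% of their change in bond order on average. As to where the top lies along the path, the blind forecast that the transition state would be late does not hold: the transition state is central.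

That leaves the height of the climb, which you have been waiting for. A convention has to be set down: unless something else is named, an energy here is an electronic energy at ωB97M-V/def2-TZVP on geometries from B3LYP-D3(BJ)/def2-SVP in the gas phase, and a barrier is counted from the minimum at the reactant end of the path. What does the step cost overall? The computed path ends with a 36.1 kcal/mol reaction energy in electronic energy between the minima at the two ends of the path at ωB97M-V/def2-TZVP//B3LYP-D3(BJ)/def2-SVP in the gas phase. And the top itself? With three functionals side by side, the barrier in electronic energy above the minimum at the reactant end of the path in the gas phase, always with the saddle point and the minima on both sides as optimised at B3LYP-D3(BJ)/def2-SVP, comes to 78.5 kcal/mol at B3LYP-D3(BJ)/def2-SVP, 84.1 kcal/mol at M06-2X/def2-TZVP and 81.6 kcal/mol at ωB97M-V/def2-TZVP. Concerning the height, the blind forecast of 42.0 kcal/mol for the barrier in electronic energy above the minimum at the reactant end of the path at ωB97M-V/def2-TZVP//B3LYP-D3(BJ)/def2-SVP in the gas phase was 39.6 kcal/mol too low.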